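Which bonds change in this step, and how high is its barrier? The drawn reaction `c1coc([C:13]2=[CH:7][CH2:4][CH2:12][CH:10]=[CH:2]2)c1.Cl[C:6]#[CH:11]>>c1coc(-[c:13]2[cH:2][cH:10][cH:12][cH:4][cH:7]2)c1.Cl[CH:6]=[CH2:11]` places a furan ring on C13 of a six-membered ring and a chlorine on C6 of a terminal alkyne. The step drawn here, read from left to right, is a transfer of two hydrogens from a cyclohexadiene to an alkyne, drawn as one step. The cyclohexadiene `[CH:10]1=[CH:2][C:13](c2ccco2)=[CH:7][CH2:4][CH2:12]1` has its double bonds at C13-C7 and C10-C2. Its two ring methylene carbons, C4 and C12, are bonded to each other, with C4 next to C7 and C12 next to C10. C13, the carbon bearing the furan ring, is a neighbour of C7. The partner `[CH:11]#[C:6]Cl` is chloroacetylene, with a hydrogen on C11. Two bonds break, C4-H4 and C12-H12, one at each methylene carbon. Two bonds form, H4-C11 and H12-C6, so each alkyne carbon takes one of these hydrogens. C11-C6 drops from a triple to a double bond. In the six-membered ring, C4-C12, C4-C7 and C12-C10 gain double-bond character, while C10-C2 and C13-C7 drop from double bonds to bonds of a benzene ring. New in the products are that benzene ring, in phenylfuran `[cH:12]1[cH:10][cH:2][c:13](-c2ccco2)[cH:7][cH:4]1`, where C4 and C12 each now bear one hydrogen, and chloroethene `[CH2:11]=[CH:6]Cl`, where C6 bears chlorine and the former H12, and C11 bears the former H4 and its original hydrogen.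

Harmonic frequencies, geometries and energies all come from B3LYP-D3(BJ)/def2-SVP; ideal gases, 1 atm each, 298.15 K; both barriers are heights above the separated molecules; throughout this class two molecules meet at the saddle point. Three terms lead from the electronic barrier to the free energy of activation: zero-point energy, thermal enthalpy, and minus the temperature times the entropy, each as a change. For this step the calculation gives 21.7 kcal/mol in electronic energy and 29.4 kcal/mol in free energy: its correction is +7.7 kcal/mol. Two molecules become one unit at the saddle point, so free motion turns into vibration: the entropy term alone comes to +11.1 kcal/mol. Counted over 46 of the class's steps, the correction has a median of +7.6 kcal/mol; the middle four fifths reach from +7.1 kcal/mol to +9.1 kcal/mol; the step told here lies inside that range. With only the electronic barrier of a further step in hand: add 7.6 kcal/mol, keep 1.5 kcal/mol as margin; at least four of five counted steps lay inside. Here: 21.7 kcal/mol plus 7.6 kcal/mol makes 29.3 kcal/mol, against 29.4 kcal/mol computed: 0.1 kcal/mol apart, inside the margin. This step's electronic barrier is better taken from ωB97M-V/def2-TZVP, which on the same geometries gives 32.7 kcal/mol.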